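Begin with the groups on the drawn reaction, `FC(F)[C:7]1=[C:6](Cl)[C@@H:2]2CC[C@H:3]1[C:9]2=[O:5]>>[O+:5]#[C-:9].FC(F)[C:7]1=[CH:3]CC[CH:2]=[C:6]1Cl`: C6 bears a chlorine atom, C7 bears a difluoromethyl group, and C9 bears O5 as its carbonyl oxygen. As drawn, from left to right, this step is a cheletropic loss of carbon monoxide from a cyclic ketone to a diene. What is the reactant, then? It is a bicyclic ketone, `[O:5]=[C:9]1[C@H:2]2CC[C@@H:3]1[C:7](C(F)F)=[C:6]2Cl`. C2 and C3 are its two bridgeheads, each with one hydrogen, and three links run between them: C9 alone, the pair C6 and C7 joined by a double bond, and a pair of methylene groups. Count the ring that leaves out C9 and you get six atoms: C2, C6, C7, C3 and the two methylene carbons. C9 spans that ring, bonded to C2, to C3 and to O5. The chlorine-bearing carbon C6 stands next to C2, and C7, with its difluoromethyl group, stands next to C3. Which bonds must change? C2-C9 breaks and C3-C9 breaks, and these are the two bonds lost from the ring system. C9 departs with O5 as `[C-:9]#[O+:5]`, and C9-O5 rises to a triple bond. What stays behind is `FC(F)[C:7]1=[CH:3]CC[CH:2]=[C:6]1Cl`. Its six-membered ring is the one you counted, now with a new pair of double bonds: C2-C6 rises to a double bond, C7-C3 rises to a double bond, and C6-C7 drops to a single bond. The chlorine stays on C6 and the difluoromethyl group on C7, and these two carbons are now the inner carbons of the diene. Electronic energies in the gas phase, barriers from the reactant at its lowest located minimum; both levels on geometries from B3LYP-D3(BJ)/def2-SVP. The barrier of this step: 35.1 kcal/mol at B3LYP-D3(BJ)/def2-SVP; 32.3 kcal/mol at B3LYP-D3(BJ)/def2-TZVP; the move, -2.8 kcal/mol. For that change the class's median is -3.5 kcal/mol over 378 steps computed alike; eight of ten lie between -4.0 kcal/mol and -2.7 kcal/mol; this step lies inside that span. For a next step of this class computed alike: add the class's median to the barrier at B3LYP-D3(BJ)/def2-SVP and allow for 0.8 kcal/mol: so near the sum came to the barrier at B3LYP-D3(BJ)/def2-TZVP in eight of ten or more of these steps. On this step itself 35.1 kcal/mol with the median added gives 31.6 kcal/mol, 0.7 kcal/mol from the 32.3 kcal/mol at B3LYP-D3(BJ)/def2-TZVP: within that allowance.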